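Which bonds change in the step `C[CH2:8][N+:3](C)(C)/C=[C-:6]/N>>C[CH2:8]/[C:6](N)=C\[N:3](C)C`, how far does its barrier depend on the kind of calculation, and what allowance does that leave for a next step of its kind? As drawn, N3 is a quaternary ammonium nitrogen with a formal plus charge; it bears two methyl groups, an ethyl group attached through its methylene carbon C8, and an alkene carbon, while C6, at the other end of that double bond, carries a formal minus charge and an amino group and has no hydrogen. The steps classed with this one are steps that start from one molecule, taken from a public data set and computed anew; they share one pattern of bonds with it: a carbon-carbon bond forms and a carbon-nitrogen bond breaks. The sorting looks at the changing bonds and at which of them share an atom, at nothing beyond in the molecule; the members hold up to 10 non-hydrogen atoms. The reactant is one neutral molecule with both formal charges in it, and the alkene carbon between N3 and C6 bears a single hydrogen. C8 is bonded to the methyl end of the ethyl group, to two hydrogens and to N3. In this step C8-N3 breaks and C8-C6 forms, so the ethyl group passes from the nitrogen to the far alkene carbon. In the product `C[CH2:8]/[C:6](N)=C\[N:3](C)C` both formal charges are gone: N3 is a neutral tertiary amine nitrogen, and C6 bears the ethyl group beside its amino group. The geometries come from B3LYP-D3(BJ)/def2-SVP; the barriers, electronic energies in the gas phase, count from the minimum at the reactant end of the path. +8.0 kcal/mol: by so much this step's barrier moves from B3LYP-D3(BJ)/def2-SVP, 33.6 kcal/mol, to ωB97M-V/def2-TZVP, 41.6 kcal/mol. In its class, 155 steps computed alike, the same change comes to +0.3 kcal/mol in the median and to between -5.1 kcal/mol and +6.3 kcal/mol in eight of ten: this step lies over the upper end of that span. A small median move, +0.3 kcal/mol: the allowance is what to mind; the barrier at ωB97M-V/def2-TZVP of a next step computed alike is estimated by its barrier at B3LYP-D3(BJ)/def2-SVP with the class's median added, give or take 6.0 kcal/mol: the sum lay that near in eight of ten or more of the steps counted. With nothing added this step's barriers at B3LYP-D3(BJ)/def2-SVP and at ωB97M-V/def2-TZVP lie 8.0 kcal/mol apart; once the median is added the distance is 7.7 kcal/mol (the sum: 33.9 kcal/mol): outside the allowance. This step is one of the 155 steps counted.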